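`C/[C:8](O)=[C:6](/N)[CH:7]=[O:4]`

The ring of four atoms in which the bonds change at the saddle point is C8, C6, C7 and O4, and the step as drawn is `C/[C:8](O)=[C:6](/N)[CH:7]=[O:4]>>C[C@@:8]1(O)[O:4][CH:7]=[C:6]1N`. A class here gathers steps in which the same bonds change; in this step a carbon-oxygen bond forms, a carbon-carbon single bond becomes a double bond, a carbon-carbon double bond becomes a single bond and a carbon-oxygen double bond becomes a single bond; its fellow members are steps that start from one molecule, from a public data set, recomputed here. For the class it counts which bonds change and which of them share an atom, nothing else in the molecule; no member has more than 8 non-hydrogen atoms.

The reactant is an open chain of four carbons. C8 carries a methyl group and a hydroxyl group and is joined to C6 by a double bond. C6 carries an amino group and is joined to C7 by a single bond. C7 is an aldehyde carbon, with one hydrogen and a double bond to O4. As drawn, the methyl group and the amino group stand on opposite sides of the C8-C6 double bond.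

The aldehyde oxygen O4 bonds to C8, the carbon that bears the hydroxyl group: C8-O4 forms. C8-C6 drops to a single bond, C6-C7 rises to a double bond and C7-O4 drops to a single bond.

The product has a new four-membered ring of one oxygen and three carbons. C8 now bears the methyl group, the hydroxyl group, O4 and C6, four different neighbours, and is drawn with one defined configuration. O4 is now an ether oxygen. C7 now bears its hydrogen, O4 and a double bond to C6, and C6 bears the amino group.

Both barriers count from the minimum at the reactant end of the path, at B3LYP-D3(BJ)/def2-SVP in the gas phase, with geometries and harmonic frequencies of that level; in this class one molecule passes through the saddle point. To the electronic barrier is added the change in zero-point energy, the energy that a molecule's vibrations keep even at absolute zero. This step has an electronic barrier of 46.0 kcal/mol; with zero-point energy it stands at 45.5 kcal/mol: a correction of -0.5 kcal/mol. In the 108 steps counted for this class the median correction is -0.9 kcal/mol, four in five from -1.6 kcal/mol to -0.3 kcal/mol; this step's correction lies inside that range. A margin of 0.7 kcal/mol around the electronic barrier less 0.9 kcal/mol took in at least four in five of these steps: keep it for a further step. The rule's answer for this step is 45.1 kcal/mol, the calculated barrier 45.5 kcal/mol; they part by 0.4 kcal/mol: inside the margin.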